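`C1CCC([C@@H:2]([CH:1]=[CH2:7])[S:3][C:5]#[N:8])C1>>C1CCC(/[CH:2]=[CH:1]/[CH2:7][N:8]=[C:5]=[S:3])C1`

`Fc1cc(F)cc([C@@H:2]([CH:1]=[CH2:7])[S:3][C:5]#[N:8])c1>>Fc1cc(F)cc(/[CH:2]=[CH:1]/[CH2:7][N:8]=[C:5]=[S:3])c1`

One class holds both reactions shown: taken from left to right as drawn, either one is a [3,3]-sigmatropic rearrangement of an allylic cyanate or thiocyanate to an isocyanate or isothiocyanate.

The cyclopentyl member and the 3,5-difluorophenyl member share one reacting framework. On the left-hand side of each stands an allylic thiocyanate: C2 carries S3, S3 carries C5, C5 is triple-bonded to N8, and C2 is also joined to C1, which is double-bonded to the terminal methylene carbon C7. On the right-hand side stands an allylic isothiocyanate, in which C7 carries N8 and the chain ends in C5 and S3. The right-hand side has the new bond N8-C7, and the bond S3-C2 is gone. The drawn order differs at four other places: C2-C1 is single on the left-hand side and double on the right-hand side, C1-C7 is double on the left-hand side and single on the right-hand side, C5-S3 is single on the left-hand side and double on the right-hand side, and N8-C5 is triple on the left-hand side and double on the right-hand side. The one group changed is the substituent on C2: cyclopentyl in the cyclopentyl member, 3,5-difluorophenyl in the 3,5-difluorophenyl member. On both sides this group sits directly on C2, an atom whose bonds change. The two fluorine atoms stand further off, on ring carbons that are not bonded to C2.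

Two reaction energies within 1.0 kcal/mol of each other are too close to call; otherwise the more negative one is named as the lower; the structures of reactants and products were optimised once, at B3LYP-D3(BJ)/def2-SVP, and both levels use them; what is compared throughout is the electronic reaction energy in the gas phase; either member's reaction energy is a difference between the reactant and the product, each at its lowest located minimum: right-hand side less left-hand side.

At B3LYP/def2-SVP the reaction energy of the cyclopentyl member is -16.0 kcal/mol and that of the 3,5-difluorophenyl member -20.3 kcal/mol; the difference comes to 4.3 kcal/mol, and the lower value belongs to the 3,5-difluorophenyl member.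

At B3LYP-D3(BJ)/def2-SVP, -12.3 kcal/mol is computed as the reaction energy of the cyclopentyl member, -17.6 kcal/mol as that of the 3,5-difluorophenyl member: a difference of 5.3 kcal/mol, and the 3,5-difluorophenyl member lies lower.

The 3,5-difluorophenyl member's reaction energy less the cyclopentyl member's equals the energy of an exchange on paper, in which the 3,5-difluorophenyl member's reaction runs forwards and the cyclopentyl member's backwards.

The shifts from B3LYP/def2-SVP to B3LYP-D3(BJ)/def2-SVP are +3.7 kcal/mol (the cyclopentyl member) and +2.7 kcal/mol (the 3,5-difluorophenyl member); the difference reads -4.3 kcal/mol at B3LYP/def2-SVP and -5.3 kcal/mol at B3LYP-D3(BJ)/def2-SVP and so changes by 1.0 kcal/mol.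

From 148 reactions of this class 206 pairs were formed and counted: by size, reaction energies shift by 1.0 kcal/mol in the median and differences change by 0.7 kcal/mol; eight in ten differences change by no more than 1.4 kcal/mol; 144 pairs can be ranked at B3LYP/def2-SVP, and at B3LYP-D3(BJ)/def2-SVP the ranking is unchanged in 125, reversed in none and lost, as too close, in 19; that count includes this pair.

If a further pair from the class is to be judged, no correction is applied: the difference at B3LYP/def2-SVP is taken over at B3LYP-D3(BJ)/def2-SVP, and eight times out of ten that misses by 1.4 kcal/mol or less; the ranking is kept in 125 of 144 ranked pairs; the 0.7 kcal/mol of a difference compares with 1.0 kcal/mol for a reaction energy on its own: larger, though not double; the 1.4 kcal/mol reflects how the differences scatter, not how accurate either level is.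

For this pair the rule is off by 1.0 kcal/mol, a miss within the 1.4 kcal/mol that covers eight pairs in ten; and the 3,5-difluorophenyl member keeps the lower reaction energy from B3LYP/def2-SVP to B3LYP-D3(BJ)/def2-SVP.

How often such an estimate holds was counted on some computed cases of the class; for further cases it may hold less often.

With the geometries unchanged, a better level, ωB97M-V/def2-TZVP, gives reaction energies of -4.4 kcal/mol for the cyclopentyl member and -8.2 kcal/mol for the 3,5-difluorophenyl member.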